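Fluoro member, then phenyl member: `C[C:7]1=[C:6](F)[C@H:1]2CC[C@@H:4]1[C:8]2=[O:5]>>C[C:7]1=[CH:4]CC[CH:1]=[C:6]1F.[C-:8]#[O+:5]` and `C[C:7]1=[C:6](c2ccccc2)[C@@H:1]2CC[C@H:4]1[C:8]2=[O:5]>>C[C:7]1=[CH:4]CC[CH:1]=[C:6]1c1ccccc1.[C-:8]#[O+:5]`.

As drawn, from left to right, either reaction is a cheletropic loss of carbon monoxide from a cyclic ketone to a diene.

Same skeleton in both: a bridged bicyclic ketone with seven ring carbons. The carbonyl carbon C8 spans the bridgehead carbons C1 and C4 as a one-atom bridge, and it carries O5 through a double bond. Two further links join C1 and C4: a pair of methylene carbons on one side, and the alkene carbons C6 and C7 on the other, with C6 bonded to C1 and C7 bonded to C4. C7 bears a methyl group in both members.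

The bond changes are the same in both too. C1-C8 and C4-C8 break, and C8 leaves the skeleton with O5 still attached, as carbon monoxide, drawn with a triple bond. No bond forms between atoms that were apart. C1-C6 rises to a double bond, C7-C4 rises to a double bond, and C6-C7 drops to a single bond. The other product is a six-membered ring of C1, C6, C7, C4 and the two methylene carbons, a diene whose two double bonds are linked through C6-C7.

The one group that differs sits on C6: a fluorine atom in the fluoro member, a phenyl ring attached through one of its carbons in the phenyl member. C6 is an end of neither breaking bond. It is next to C1, which loses its bond to C8.

Both media use one set of geometries, optimised in the gas phase; all barriers here are electronic energies from one level, B3LYP-D3(BJ)/def2-SVP; gaps of 1.0 kcal/mol or less are left uncalled; both members' barriers are counted from the reactant at its lowest located minimum. In the gas phase one finds a barrier of 34.0 kcal/mol for the fluoro member and of 36.6 kcal/mol for the phenyl member; the fluoro member's is the lower by 2.6 kcal/mol. For the fluoro member the barrier in a conductor-like polarizable continuum model of acetonitrile is 35.6 kcal/mol, for the phenyl member it is 38.7 kcal/mol; the gap is 3.1 kcal/mol, and the lower barrier is the fluoro member's. With the change of medium the fluoro member's barrier moves by +1.6 kcal/mol and the phenyl member's by +2.1 kcal/mol; taken as the phenyl member's barrier less the fluoro member's, the gap is +2.6 kcal/mol in the gas phase and +3.1 kcal/mol in the conductor-like model of acetonitrile, a move of 0.5 kcal/mol. Among 320 counted pairs that 264 reactions of the class form, the same change of medium moves a barrier by 2.0 kcal/mol in the median and a pair's gap by 0.3 kcal/mol, sizes without sign; eight of ten gaps move by 0.6 kcal/mol or less; counted over the 131 pairs whose gap is called in the gas phase: the same order in the conductor-like model of acetonitrile in 116, the other order in none, too close to call in 15; this pair is one of those counted. Where a further pair of the class comes in, the gap in the conductor-like model of acetonitrile is usually found within 0.6 kcal/mol of the gap in the gas phase; against a gap's 0.3 kcal/mol, a barrier's own median move is 2.0 kcal/mol: twice as much or more; these numbers leave aside how near the continuum model comes to the truth. This pair's gap moves by 0.5 kcal/mol, within the allowance of 0.6 kcal/mol; the order of the two holds, with the fluoro member the lower in the gas phase as in the conductor-like model of acetonitrile.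

How often such an estimate holds was counted on some computed cases of the class; for further cases it may hold less often.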